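What changes when the fluoro group on the aldehyde partner is replaced by a difluoromethyl group?

Start with what stays the same. Both reactions use the same bromofuran, `Br[c:1]1o[cH:7][cH:9][cH:3]1`, and both follow one drawn pattern, given here for the difluoromethyl member: `Br[c:1]1o[cH:7][cH:9][cH:3]1.FC(F)C[CH:2]=[O:5]>>FC(F)C[C@H:2]1[C@H:7]2O[C@:1](Br)([CH:3]=[CH:9]2)[O:5]1`. C1, which carries the bromine, and C7 are the two ring carbons attached to the ring oxygen. In each reaction C7-C2 forms and C1-O5 forms. C2-O5 drops to a single bond, and C9-C3 rises to a double bond.

Now the one difference. The fluoro member starts from `[O:5]=[CH:2]CF`, with the fluoro group on the carbon attached to C2. The difluoromethyl member starts from `[O:5]=[CH:2]CC(F)F`, with the difluoromethyl group on that same carbon. No bond forms or breaks at that carbon, but it stands next to a reacting atom. So there are two questions to keep in mind. What happens to the barrier? And what happens at the transition state, around the bond that C2 makes?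

Take the energies. For all of them, the level is ωB97M-V/def2-TZVP//B3LYP-D3(BJ)/def2-SVP in the gas phase, the energies are given in electronic energy and a barrier is counted from the separated molecules, unless something else is named. In the calculation, going from the fluoro member to the difluoromethyl member raises the barrier in electronic energy above the separated molecules at ωB97M-V/def2-TZVP//B3LYP-D3(BJ)/def2-SVP in the gas phase by 1.8 kcal/mol, from 20.7 kcal/mol to 22.5 kcal/mol.

Then look at each transition state. Here bond orders are Wiberg bond orders in the IAO basis and charges are IAO charges, at B3LYP-D3(BJ)/def2-SVP. C2 is the atom beside the group, and the bond to ask about now is C7-C2, then C1-O5. How do these two compare within each member? At the transition state of the difluoromethyl member, C7-C2 is further along than C1-O5, and at the transition state of the fluoro member, C1-O5 is less advanced than C7-C2. As for the place on the path, the transition state is central in both members.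

What about progress, charges and evenness when the two members stand side by side? The two members are about the same in the mean share of their change in bond order that the two forming bonds have made, the charge on C7, the charge on C1, the charge on C2, the charge on O5 and the synchronicity, all at the transition state.

Where does the step end? The reaction energy in electronic energy between the separate, relaxed molecules of the two sides at ωB97M-V/def2-TZVP//B3LYP-D3(BJ)/def2-SVP in the gas phase for the difluoromethyl member, -2.4 kcal/mol, is higher than that for the fluoro member, -3.5 kcal/mol.

Finally, for the two barriers from the method behind the geometries, the barrier in electronic energy above the separated molecules at B3LYP-D3(BJ)/def2-SVP in the gas phase for the difluoromethyl member, 21.1 kcal/mol, is higher than that for the fluoro member, 18.5 kcal/mol.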